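The forecaster could see the structures, the bonds that change, and the level and medium of the calculation; it saw no number from that calculation, neither a barrier nor a length. The reaction as drawn is `C[C:3](C)([OH:2])[C:8](C)(C)[C:6](N)=O>>C[C:3](C)=[C:8](C)C.N[C:6](=O)[OH:2]`.

C3 carries the hydroxyl oxygen O2 and two methyl groups. C8 is bonded to C3 and carries two methyl groups and the amide carbon C6. C6 is a carbonyl carbon with an amino group, and it keeps both in the product. In this step C6-O2 forms, C8-C6 and C3-O2 break, and C3-C8 rises to a double bond. The products are the tetrasubstituted alkene `C[C:3](C)=[C:8](C)C` and `N[C:6](=O)[OH:2]`, in which C6 bears O2 with its hydrogen. At the transition state the reacting atoms O2, C3, C8 and C6 form a ring of four atoms.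

The forecaster reasoned that a four-centre transition state would be costly in energy. It expected the two methyl groups on C3 to soften that cost as C3-O2 stretched, and the amino group on C6 should soften it further as O2 approached. The forecaster concluded that these effects would lower the barrier only in part, and that a single figure could stand for the balance. The forecaster argued that the ring would force all three bond changes to happen together. It reasoned that a reaction near thermoneutral should also put the transition state near the middle of the path. It expected C3-O2 to be clearly stretched at the saddle point, and it expected C6-O2 to be about as long.

The calculation locates a saddle point with a single imaginary frequency of 555i cm-1. Take the bond to C3 on the oxygen side: the path starts with C3-O2 measuring 1.43 Å at the reactant end of the path and reaches C3-O2 measuring 2.09 Å at the transition state. The forecast of 2.05 Å for C3-O2 was 0.04 Å too short, which counts as a hit.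

The bond being made ends with C6-O2 measuring 1.36 Å at the product end of the path, and the saddle point shows C6-O2 measuring 1.59 Å at the transition state. The forecast of 1.95 Å for C6-O2 was 0.36 Å too long.

The remaining bond on the ring goes from C8-C6 measuring 1.55 Å at the reactant end of the path to C8-C6 measuring 1.79 Å at the transition state. The imaginary mode stretches all three of these bonds. Of the stretching of the three forming and breaking bonds in the imaginary mode, C8-C6 makes up 43%.

Lengths alone leave open how far each bond has come. In what comes next, the charges are IAO charges and the bond orders are of Wiberg's kind, in the IAO basis, at B3LYP-D3(BJ)/def2-SVP. The optimised saddle point has a C6-O2 bond order of 0.66 at the transition state, a C8-C6 bond order of 0.59 and a C3-O2 bond order of 0.26. Between the two carbons of the alkene stands a C3-C8 bond order of 1.18.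

How far has each bond come by the saddle point? C3-O2 has covered 73% of the way to its product bond order, and C6-O2 has covered 64% of the way to its product bond order. C8-C6 has covered 36% of the way to its product bond order, and on average the three forming and breaking bonds stand at 58% of their change in bond order. The computed step has a synchronicity of 0.81 at the transition state, and the path has a single stage. Concerning the position of the saddle point on the path, the blind forecast that the transition state would be central holds: this is a central transition state.

Energies remain. For these, unless something else is named, an energy here is an electronic energy at M06-2X/def2-TZVP on geometries from B3LYP-D3(BJ)/def2-SVP in the gas phase, and a barrier is counted from the minimum at the reactant end of the path. The step comes with a reaction energy of 5.0 kcal/mol in electronic energy between the minima at the two ends of the path at M06-2X/def2-TZVP//B3LYP-D3(BJ)/def2-SVP in the gas phase. Keeping the structures of the saddle point and of the minima on both sides as B3LYP-D3(BJ)/def2-SVP gave them, the barrier in electronic energy above the minimum at the reactant end of the path in the gas phase is 64.4 kcal/mol at B3LYP-D3(BJ)/def2-SVP, 66.8 kcal/mol at ωB97M-V/def2-TZVP and 69.7 kcal/mol at M06-2X/def2-TZVP. The blind forecast of 52.0 kcal/mol for the barrier in electronic energy above the minimum at the reactant end of the path at M06-2X/def2-TZVP//B3LYP-D3(BJ)/def2-SVP in the gas phase was 17.7 kcal/mol too low.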